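The forecaster in this case could see the structures, the bonds that change, the level, the medium and what was asked; it could see no number of the calculation, neither an energy nor a distance. What it had to work from is the drawn step, `FC(F)(F)c1cccc([N:8]=[N+:6]=[N-:9])c1.CO[C:7](C)=[CH2:1]>>CO[C@:7]1(C)[N:8](c2cccc(C(F)(F)F)c2)[N:6]=[N:9][CH2:1]1`. As drawn, from left to right, this step is a 1,3-dipolar cycloaddition of an azide to an alkene. Partner A is `[N-:9]=[N+:6]=[N:8]c1cccc(C(F)(F)F)c1`, which bears N6, N8 and N9, and partner B is `[CH2:1]=[C:7](C)OC`, which bears C1 and C7.

On the azide, N8 carries the aryl ring, N6 stands in the middle of the chain with the formal positive charge, and N9 is the terminal atom with the formal negative charge. The trifluoromethyl group sits meta to the azide on that ring, and no bond of the ring or of that group changes as drawn. On the alkene, C7 carries a methoxy group and a methyl group, while C1 is a methylene end. The methoxy oxygen is therefore attached to C7, one atom away from C1. As drawn, N8-C7 and N9-C1 are the new bonds, so C7, N8, N6, N9 and C1 close into a ring of five atoms. In that ring N8-N6 drops to a single bond and C7-C1 drops to a single bond, while N6 and N9 stay joined by a double bond. C7 keeps its methoxy and methyl groups in the drawn product, now as a ring carbon.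

From these structures the forecaster reasoned that the methoxy group would push density onto C1. That methylene should then be the nucleophilic end, and it should attack the terminal nitrogen N9 of an azide acting as the electrophilic component. The forecaster expected N9-C1 to be the shorter of the two distances at the transition state, and it expected N8-C7 to stay longer at the doubly substituted carbon. The forecaster reasoned that the trifluoromethyl group would lower the orbitals of partner A and with them the barrier above the complex of the two partners. The forecaster expected a strongly exothermic reaction overall, and it concluded that the transition state should sit early with the partners still apart.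

The calculation locates a saddle point with a single imaginary frequency of 318i cm-1, and the path runs in one stage. Take the bond to the substituted carbon: the optimised structure has N8-C7 at 2.33 Å at the transition state. The forecast of 2.40 Å for N8-C7 was 0.07 Å too long, which counts as a hit. At the terminal nitrogen the same structure shows N9-C1 at 2.04 Å. The forecast of 2.10 Å for N9-C1 was 0.06 Å too long, which counts as a hit. Once the ring has closed, the path ends with N8-C7 at 1.47 Å at the product end of the path and N9-C1 at 1.47 Å. Next comes the motion across the saddle point. Of the stretching of the two forming bonds in the imaginary mode, N9-C1 makes up 76%.

Lengths alone leave open how much bonding is present at those distances. Bond orders are Wiberg bond orders in the IAO basis and charges are IAO charges, at B3LYP-D3(BJ)/def2-SVP. How far have the bonds come at this point? The structure has N8-C7 with a bond order of 0.21 at the transition state and N9-C1 with a bond order of 0.44. Among the bonds drawn in the partners it has N8-N6 with a bond order of 1.36, C7-C1 with a bond order of 1.42 and N9-N6 with a bond order of 2.03. N8-C7 has covered 22% of the way to its product bond order, and N9-C1 has covered 44% of the way to its product bond order. The two forming bonds have made 33% of their change in bond order on average, alongside a synchronicity of 0.67 at the transition state. The blind forecast that the transition state would be early holds: this is an early transition state. As for the sequence, along the path N9-C1 changes before N8-C7.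

What remains is the energy of this geometry. What follows is electronic energy at ωB97M-V/def2-TZVP on geometries from B3LYP-D3(BJ)/def2-SVP in the gas phase, with each barrier counted from the complex of the two partners, wherever nothing else is named. For the frontier orbitals of the partners, the gap from the HOMO of partner B to the LUMO of partner A at B3LYP-D3(BJ)/def2-SVP, 4.6 eV, is smaller than the gap from the HOMO of partner A to the LUMO of partner B at B3LYP-D3(BJ)/def2-SVP, 7.8 eV. Reshaping the partners comes at a cost: the electronic distortion energy of partner A at B3LYP-D3(BJ)/def2-SVP in the gas phase, 25.4 kcal/mol, is larger than that of partner B, 8.5 kcal/mol. Against this cost stands an electronic interaction energy of -22.7 kcal/mol between the two distorted partners at the transition state at B3LYP-D3(BJ)/def2-SVP in the gas phase. The step as a whole comes to a -24.6 kcal/mol reaction energy between the minima at the two ends of the path, in electronic energy at ωB97M-V/def2-TZVP//B3LYP-D3(BJ)/def2-SVP in the gas phase. That leaves the question of height. Across the methods applied, on the geometries optimised at B3LYP-D3(BJ)/def2-SVP, the saddle point's and those of the minima on both sides, the barrier in electronic energy above the complex of the two partners in the gas phase comes to 19.7 kcal/mol at B3LYP-D3(BJ)/def2-SVP, 27.2 kcal/mol at M06-2X/def2-TZVP, 20.6 kcal/mol at PBE0-D3(BJ)/def2-TZVP, 24.2 kcal/mol at ωB97X-D/6-311+G(d,p) and 25.0 kcal/mol at ωB97M-V/def2-TZVP. The blind forecast of 19.0 kcal/mol for the barrier in electronic energy above the complex of the two partners at ωB97M-V/def2-TZVP//B3LYP-D3(BJ)/def2-SVP in the gas phase was 6.0 kcal/mol too low.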